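Which bonds are made and broken in `COc1cccc([C:3](=[O:1])[CH2:5][B:2](C)C)c1>>COc1cccc([C:3]([O:1][B:2](C)C)=[CH2:5])c1`, and what does the calculation give for the barrier of this step? B2-O1 has to form, B2-C5 has to break, C5-C3 rises to a double bond and C3-O1 drops to a single bond. The step drawn here, read from left to right, is a 1,3-shift of boron from carbon to oxygen in an alpha-boryl ketone.

The reactant is a neutral aryl ketone, and no atom in it carries a formal charge. Its carbonyl carbon, C3, has three neighbours: O1 through the double bond, a carbon of the benzene ring, and the methylene carbon C5. The benzene ring has six carbons and bears a methoxy group at the position meta to C3. The ring and the methoxy group stand outside the list of changing bonds. C5 bears two hydrogens and is joined to C3 and to B2. B2 is bonded to three carbons: C5 and two methyl carbons. O1 is bonded to C3 alone.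

The atoms O1, C3 and C5 form a chain of three, with C3 in the middle. In the reactant, B2 sits on the C5 end of this chain; in the product, it sits on the O1 end.

The product is a boron enolate, and what is new in it is the B2-O1 bond and the C5-C3 double bond. O1 now links C3 to B2, C5 is a terminal methylene, C3 bears the benzene ring, and B2 bears O1 and the two methyl groups.

The geometries come from B3LYP-D3(BJ)/def2-SVP; the barriers, electronic energies in the gas phase, count from the reactant at its lowest located minimum. From B3LYP-D3(BJ)/def2-SVP to B3LYP-D3(BJ)/def2-TZVP this step's barrier goes from 10.0 kcal/mol to 11.6 kcal/mol: by +1.6 kcal/mol. Among the 50 steps of its class computed alike the median move is +1.4 kcal/mol; between +0.7 kcal/mol and +1.7 kcal/mol lie eight of ten: this step lies inside that span. What to allow for on a next step of this class computed alike: 0.7 kcal/mol around the barrier at B3LYP-D3(BJ)/def2-SVP with the class's median added, as in eight of ten or more of these steps. On this step itself 10.0 kcal/mol with the median added gives 11.4 kcal/mol, 0.2 kcal/mol from the 11.6 kcal/mol at B3LYP-D3(BJ)/def2-TZVP: within that allowance; taken as it is, the barrier at B3LYP-D3(BJ)/def2-SVP misses that at B3LYP-D3(BJ)/def2-TZVP by 1.6 kcal/mol; this step is one of the 50 steps counted.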